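Start with the ring as drawn, here with the ethoxy group in place: `CCO[C:6]1=[CH:4][CH:9]=[CH:1][C:5](C)(C)[S:8]1>>CCO[C:6](/[CH:4]=[CH:9]\[CH:1]=[C:5](C)C)=[S:8]`. The reactant is a six-membered ring with one sulfur atom in it. S8 has two carbon neighbours. C5 carries two methyl groups and C6 carries the ethoxy group. The one bond marked to break is S8-C5. Opening it leaves a chain with S8 on its end, and S8-C6 rises to a double bond. Along the chain, C4-C6 drops to a single bond, C9-C4 rises to a double bond, C1-C9 drops to a single bond and C5-C1 rises to a double bond. The chloro partner, `C[C:5]1(C)[CH:1]=[CH:9][CH:4]=[C:6](Cl)[S:8]1`, has the same ring and the same two methyl groups on C5, with a chlorine on C6 where the ethoxy group stood. The one change sits on C6, which is neither end of the breaking bond. C6 is next to S8, the atom that loses its bond to C5.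

From the structures the forecaster reasoned that the ethoxy oxygen would feed a lone pair into the forming carbon-sulfur double bond. It argued that this donation should also ease the rupture of S8-C5. Chlorine was thought to be a poor lone-pair donor that would give the forming unit little help. The forecaster expected the ethoxy member to have the lower barrier and put a figure on the gap to the chloro member.

The setting, unless another is named: electronic energy, ωB97M-V/def2-TZVP//B3LYP-D3(BJ)/def2-SVP, the gas phase, with a barrier measured from the reactant at its lowest located minimum. The blind forecast that the ethoxy member would have the lower barrier holds: the barrier in electronic energy above the reactant at its lowest located minimum at ωB97M-V/def2-TZVP//B3LYP-D3(BJ)/def2-SVP in the gas phase for the ethoxy member, 25.4 kcal/mol, is lower than that for the chloro member, 29.8 kcal/mol. On the size of the gap, the blind forecast of 2.5 kcal/mol for the gap by which the ethoxy member would lie below the other, both barriers taken in electronic energy above the reactant at its lowest located minimum at ωB97M-V/def2-TZVP//B3LYP-D3(BJ)/def2-SVP in the gas phase, came out 1.9 kcal/mol too small, which counts as a hit. In the calculation, the barrier in electronic energy above the reactant at its lowest located minimum at ωB97M-V/def2-TZVP//B3LYP-D3(BJ)/def2-SVP in the gas phase of the chloro member lies 4.4 kcal/mol above that of the ethoxy member. For comparison, the barrier in electronic energy above the reactant at its lowest located minimum at B3LYP-D3(BJ)/def2-SVP in the gas phase for the ethoxy member, 16.4 kcal/mol, is lower than that for the chloro member, 21.1 kcal/mol.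

Now the transition states of the two members. The bond orders are of Wiberg's kind, in the IAO basis and the charges are IAO charges, at B3LYP-D3(BJ)/def2-SVP. The transition state is late in both members. Where does the step end? The reaction energy in electronic energy between the reactant and the product, each at its lowest located minimum at ωB97M-V/def2-TZVP//B3LYP-D3(BJ)/def2-SVP in the gas phase for the chloro member, 15.3 kcal/mol, is higher than that for the ethoxy member, 5.5 kcal/mol.

Back at the transition states, the two ends of the breaking bond can be compared. At the carbon end, the charge on C5 at the transition state of the ethoxy member, 0.13 e, and that at the transition state of the chloro member, 0.14 e, are about the same. The changed group stands on C6, and C6 is bonded to S8. The sulfur end comes next. The charge on S8 at the transition state of the ethoxy member, -0.15 e, is more negative than that at the transition state of the chloro member, -0.05 e.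

Which way does the charge on S8 go with the barrier in this pair?

In this pair the lower barrier in electronic energy above the reactant at its lowest located minimum at ωB97M-V/def2-TZVP//B3LYP-D3(BJ)/def2-SVP in the gas phase goes with the more negative charge on S8 at the transition state.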